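`CC(C)/[CH:7]=[S+:9]/[O-:1].CCC[C:4]#[C:5]C`

An isopropyl group sits on C7 of the sulfine `CC(C)/[CH:7]=[S+:9]/[O-:1]`. The remaining substituent on C7 is a hydrogen atom, and C7 is joined by a double bond to S9, which holds O1 by a single bond. As drawn, S9 bears a formal positive charge and O1 a formal negative charge, and S9 carries no group beyond its bonds to C7 and O1. The alkyne `CCC[C:4]#[C:5]C` has its triple bond between C4 and C5. A straight propyl chain stands on C4 and a methyl group on C5, and neither of these two carbons holds a hydrogen atom. The two ends of the alkyne differ, so two pairings of its carbons with C7 and O1 can be drawn. The reaction as drawn takes this one: `CC(C)/[CH:7]=[S+:9]/[O-:1].CCC[C:4]#[C:5]C>>CCC[C:4]1=[C:5](C)[C@H:7](C(C)C)[S:9][O:1]1`.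

As drawn, from left to right, this step is a 1,3-dipolar cycloaddition of a sulfine (a thiocarbonyl oxide) to an alkyne.

Two bonds form between the partners. C7-C5 forms between the carbon with the isopropyl group and the alkyne carbon with the methyl group. O1-C4 forms between the oxygen and the alkyne carbon with the propyl chain. Within the sulfine, C7-S9 drops to a single bond. Within the alkyne, C5-C4 drops to a double bond. S9-O1 is drawn as a single bond on both sides of the arrow. The formal charges on S9 and O1 are absent from the drawn product. There, C4 carries the propyl chain and O1, and C5 carries the methyl group and C7. C7 carries its hydrogen atom, the isopropyl group, C5 and S9, and it is drawn as a stereocentre with one configuration. The propyl, methyl and isopropyl groups keep their own bonds unchanged throughout. The product as drawn contains a five-membered ring of C4, C5, C7, S9 and O1, with one double bond in it. At the saddle point the reacting atoms form a ring of five atoms.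

A bond's progress is the share made of its change in Wiberg bond order from end to end of the path; the energies, electronic, in the gas phase, at B3LYP-D3(BJ)/def2-SVP, count from the complex of the two partners. The step has a barrier of 20.7 kcal/mol and a reaction energy of -56.3 kcal/mol. The saddle point has C7-C5 at 2.23 Å (bond order 0.34) and O1-C4 at 2.19 Å (bond order 0.27).

The 405 steps of its class, computed alike, have a median of 30% for how far the two forming bonds have come at the saddle point, and eight of ten lie between 28% and 31%; here it is 30% on the mean: this step lies at that median. Cut in two at their median reaction energy, -57.5 kcal/mol, these steps part so: the more downhill half has its saddle points at a median of 29%, the other half at 30%: in this class the two halves do not part clearly; this step is of the less downhill half. Three classes, computed alike and ordered by their median reaction energies, each with that median and, behind it, the median of how far the bonds have come at its saddle points: this step's class, 405 steps: -57.5 kcal/mol, 30%; a Wolff rearrangement, 90 steps: -23.2 kcal/mol, 40%; a loss of carbon monoxide from a pyrrole-2,3-dione to an imidoylketene, 49 steps: +39.7 kcal/mol, 75%. Oxidised sulfur needs a larger basis than def2-SVP. With the geometries unchanged, a better level, ωB97M-V/def2-TZVP, gives this step a barrier of 27.2 kcal/mol and a reaction energy of -48.0 kcal/mol. At ωB97M-V/def2-TZVP the median reaction energy for this step's class would be about -50 kcal/mol in place of -57.5 kcal/mol. At ωB97M-V/def2-TZVP the median reaction energy for the Wolff rearrangement would be about -33 kcal/mol in place of -23.2 kcal/mol. At ωB97M-V/def2-TZVP the median reaction energy for the loss of carbon monoxide from a pyrrole-2,3-dione to an imidoylketene would be about +31 kcal/mol in place of +39.7 kcal/mol.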